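Start with the groups: the ketone `O=C(C1CC1)C1OCCO1` has a cyclopropyl ring on one side of its carbonyl and a dioxolane ring, five-membered with two oxygens, on the other, and its partner `[BH3-][NH3+]` has boron and nitrogen side by side, each with three hydrogens. The step as drawn is `[BH3-:5][NH3+:7].C1COC([C:2](C2CC2)=[O:3])O1>>[BH2:5][NH2:7].C1COC([C@@H:2](C2CC2)[OH:3])O1`. As drawn, from left to right, this step is a transfer of two hydrogens from an amine borane to a carbonyl group.

On the left, the amine borane is drawn with a negative charge on B5 and a positive charge on N7. H5 is one of the three hydrogens on B5, and H7 is one of the three on N7. The reacting pair of the ketone is C2 and O3, joined by a double bond. On the right stand two molecules with no formal charges. `[BH2:5][NH2:7]` is the amine borane stripped of H7 and H5, with two hydrogens remaining on each of B5 and N7. `[OH:3][C@H:2](C1CC1)C1OCCO1` is the alcohol made from the ketone. Two bonds are new: H5-C2 forms, putting a hydrogen on the former carbonyl carbon, and H7-O3 forms, giving a hydroxyl group. Two bonds are gone: B5-H5 breaks and H7-N7 breaks. C2-O3 drops to a single bond. C2 is a stereocentre in the alcohol, and the drawing gives it one definite configuration.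

Both reaction energies are taken between the separate, relaxed molecules of the two sides, the reactant side's energy being taken off the product side's; energies, geometries and harmonic frequencies alike come from B3LYP-D3(BJ)/def2-SVP, gas phase; the class is one in which two molecules become two others; 298.15 K, every species an ideal gas at 1 atm. The electronic reaction energy of this step, -21.4 kcal/mol, becomes -19.4 kcal/mol in free energy: the correction amounts to +2.0 kcal/mol. By itself the entropy term is +0.9 kcal/mol: no molecule is gained or lost, so little free motion is traded for vibration or back; the remaining +1.1 kcal/mol of the correction comes from zero-point energy and thermal enthalpy. Taking every class together, over 2,071 computed steps in which two molecules become two others, none larger than 23 non-hydrogen atoms, the middle one of the corrections is +1.9 kcal/mol; four in five stay between +0.1 kcal/mol and +3.7 kcal/mol; where no class is known, add 1.9 kcal/mol to the electronic reaction energy and keep a margin of 1.8 kcal/mol. A step run backwards has the opposite correction, though, so that estimate holds only for steps like those counted. Narrowed to this class (296 counted steps) the median correction is +2.2 kcal/mol and four in five fall between +1.1 kcal/mol and +2.9 kcal/mol; this step lies inside that range. With the class known, add 2.2 kcal/mol to a further step's electronic reaction energy to get the one in free energy, with a margin of 1.1 kcal/mol, that range's farthest reach from its median; the two margins come from how far the corrections scatter; the error of the level itself is in neither. The coarser rule, worked on this step, gives -19.5 kcal/mol where the calculation has -19.4 kcal/mol: 0.1 kcal/mol apart, inside the coarser rule's margin of 1.8 kcal/mol. The class's rule on this step: -21.4 kcal/mol plus 2.2 kcal/mol gives -19.2 kcal/mol, 0.2 kcal/mol from the computed -19.4 kcal/mol, inside the class's margin of 1.1 kcal/mol; on this step the rule by the count of molecules is the closer of the two.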